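Two bonds have to be made and one broken in `COC(=O)CC[C:1]#[CH:9].C[S:7][OH:2]>>COC(=O)CC/[CH:1]=[CH:9]/[S@@:7](C)=[O:2]`: C1-H2 and C9-S7 form, and O2-H2 breaks. H2 thus leaves O2 for C1, the alkyne carbon that carries the chain with the ester group, while S7 attaches to C9, the terminal alkyne carbon. C1-C9, drawn triple on the left, stands double on the right, and O2-S7 goes from single to double. As drawn, from left to right, this step is a syn addition of a sulfenic acid to an alkyne over five centres, giving the vinyl sulfoxide.

The saddle point and the minima on both sides were optimised at B3LYP-D3(BJ)/def2-SVP, and every other level in this discussion is a single point on those structures. Three questions are open. How high is the barrier to this addition? How far does that number differ from one level to another while the structures stay fixed? And what is the reaction energy at each level? The level is B3LYP-D3(BJ)/def2-SVP in the gas phase and the energies are given in electronic energy, unless something else is named; a barrier is counted from the separated molecules.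

The differences come first. Five other levels stand beside the geometry's own, and the first two share one functional and differ in basis set. Going from B3LYP-D3(BJ)/def2-SVP to M06-2X/6-311+G(d,p)//B3LYP-D3(BJ)/def2-SVP, in electronic energy in the gas phase, raises the barrier, counted from the separated molecules, by 10.2 kcal/mol. With the other basis set of that pair, going from B3LYP-D3(BJ)/def2-SVP to M06-2X/def2-TZVP//B3LYP-D3(BJ)/def2-SVP, in electronic energy in the gas phase, raises the barrier, counted from the separated molecules, by 8.8 kcal/mol. The remaining three levels share a second functional, each with its own basis set. Within that group, going from B3LYP-D3(BJ)/def2-SVP to ωB97X-D/6-311+G(d,p)//B3LYP-D3(BJ)/def2-SVP, in electronic energy in the gas phase, raises the barrier, counted from the separated molecules, by 10.4 kcal/mol. Next in the group, going from B3LYP-D3(BJ)/def2-SVP to ωB97X-D/def2-SVP//B3LYP-D3(BJ)/def2-SVP, in electronic energy in the gas phase, raises the barrier, counted from the separated molecules, by 5.6 kcal/mol. For the third member, going from B3LYP-D3(BJ)/def2-SVP to ωB97X-D/def2-TZVP//B3LYP-D3(BJ)/def2-SVP, in electronic energy in the gas phase, raises the barrier, counted from the separated molecules, by 8.2 kcal/mol.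

What, then, are the barriers themselves? The starting point is the geometry's own level, where the calculation finds a barrier in electronic energy above the separated molecules at B3LYP-D3(BJ)/def2-SVP in the gas phase that comes to 6.8 kcal/mol. The first of the single points has a barrier in electronic energy above the separated molecules at M06-2X/6-311+G(d,p)//B3LYP-D3(BJ)/def2-SVP in the gas phase that comes to 17.0 kcal/mol. Its partner has a barrier in electronic energy above the separated molecules at M06-2X/def2-TZVP//B3LYP-D3(BJ)/def2-SVP in the gas phase that comes to 15.6 kcal/mol. The second group opens with a barrier in electronic energy above the separated molecules at ωB97X-D/6-311+G(d,p)//B3LYP-D3(BJ)/def2-SVP in the gas phase that comes to 17.2 kcal/mol. Next comes a barrier in electronic energy above the separated molecules at ωB97X-D/def2-SVP//B3LYP-D3(BJ)/def2-SVP in the gas phase that comes to 12.4 kcal/mol. The series closes with a barrier in electronic energy above the separated molecules at ωB97X-D/def2-TZVP//B3LYP-D3(BJ)/def2-SVP in the gas phase that comes to 15.0 kcal/mol.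

Now the two ends of the step: what separates the alkyne and the sulfenic acid on the left from the vinyl sulfoxide on the right? The same levels are taken in the same order. The geometry's own level yields a reaction energy of -25.9 kcal/mol in electronic energy between the separate, relaxed molecules of the two sides at B3LYP-D3(BJ)/def2-SVP in the gas phase. The first single point carries a reaction energy of -17.9 kcal/mol in electronic energy between the separate, relaxed molecules of the two sides at M06-2X/6-311+G(d,p)//B3LYP-D3(BJ)/def2-SVP in the gas phase. Its partner carries a reaction energy of -25.0 kcal/mol in electronic energy between the separate, relaxed molecules of the two sides at M06-2X/def2-TZVP//B3LYP-D3(BJ)/def2-SVP in the gas phase. The second group begins with a reaction energy of -21.1 kcal/mol in electronic energy between the separate, relaxed molecules of the two sides at ωB97X-D/6-311+G(d,p)//B3LYP-D3(BJ)/def2-SVP in the gas phase. Its next member has a reaction energy of -23.9 kcal/mol in electronic energy between the separate, relaxed molecules of the two sides at ωB97X-D/def2-SVP//B3LYP-D3(BJ)/def2-SVP in the gas phase. The third member has a reaction energy of -29.3 kcal/mol in electronic energy between the separate, relaxed molecules of the two sides at ωB97X-D/def2-TZVP//B3LYP-D3(BJ)/def2-SVP in the gas phase.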